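In `CCC[C:6](=[O:2])[CH2:7][Si:5](C)(C)C>>CCC[C:6]([O:2][Si:5](C)(C)C)=[CH2:7]`, three methyl groups sit on Si5, two hydrogens on C7, and a propyl chain on C6, the carbonyl carbon. The step drawn here, read from left to right, is a 1,3-shift of a silyl group from carbon to oxygen. The left-hand molecule is a ketone in which C6 is double-bonded to O2 and single-bonded to C7, with Si5 attached to C7, one atom removed from the carbonyl group. The right-hand molecule is a silyl enol ether, with C7 as a methylene end double-bonded to C6 and with O2 bridging C6 and Si5. The new bond on the product side is Si5-O2, and the bond that is gone is Si5-C7: Si5 passes from C7 to O2. In the same step, C7-C6 rises to a double bond and C6-O2 drops to a single bond. Silicon is bonded to four carbons on the left-hand side, and to three carbons and one oxygen on the right-hand side. O2 has one neighbour on the left, C6, and two on the right, C6 and Si5, while C7 has two neighbours other than hydrogen on the left, C6 and Si5, and one on the right, C6. Both levels are run on one set of geometries, from B3LYP-D3(BJ)/def2-SVP; reaction energies are differences between the reactant and the product, each at its lowest located minimum; electronic energies in the gas phase are used throughout. The reaction energy of this step is -8.0 kcal/mol at B3LYP/def2-SVP, -7.0 kcal/mol at B3LYP-D3(BJ)/def2-SVP; that is a shift of +1.0 kcal/mol. In this class, with 203 steps counted, the same change of level shifts the reaction energy by +1.4 kcal/mol in the median, by +0.2 kcal/mol to +2.8 kcal/mol in eight of ten; this step, one of those counted, lies inside that span. For a further step of this class, the reaction energy at B3LYP-D3(BJ)/def2-SVP is estimated as the one at B3LYP/def2-SVP plus 1.4 kcal/mol, allowing 1.4 kcal/mol, as far as that span reaches from the median; what the margin covers is the shift's spread among the counted steps, not the error of either level. This step by the rule: -8.0 kcal/mol plus 1.4 kcal/mol comes to -6.6 kcal/mol, where B3LYP-D3(BJ)/def2-SVP gives -7.0 kcal/mol; 0.4 kcal/mol apart, inside the margin.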